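The cation `[CH3:3][CH2:6][N+:8](C)(C)C` carries a formal positive charge on N8, which bears three methyl groups and the ethyl chain; C6 is the methylene carbon bonded to N8, and C3 is the terminal carbon that holds H3. Neither carbon has any substituent other than hydrogen. The partner is the bare anion `[Br-:4]`. As drawn, Br4-H3 forms, H3-C3 breaks and C6-N8 breaks, while C3-C6 rises to a double bond; the products are `Br`, `C=C` and `CN(C)C`, all neutral. The transition state has the anti shape.

The forecaster reasoned that the weak basicity of the anion should control the energetics. It reasoned that a diffuse anion would be well accommodated by the polar medium, and that turning it into a neutral acid would be costly. The forecaster argued that the medium would remove the benefit of cancelling the charges, so the step was expected to cost energy overall. The barrier was expected to exceed that cost, with a product-like saddle point that would carry the price of breaking the bond to hydrogen.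

A convention comes before any energy: barriers are counted from the separated molecules; the geometries were optimised in that medium too; unless something else is named they are given in electronic energy, in a conductor-like polarizable continuum model of acetonitrile, at ωB97M-V/def2-TZVP//B3LYP-D3(BJ)/ma-def2-SVP (with p functions on hydrogen). For the saddle point the calculation finds a 55.1 kcal/mol barrier in electronic energy above the separated molecules at ωB97M-V/def2-TZVP//B3LYP-D3(BJ)/ma-def2-SVP (with p functions on hydrogen) in a conductor-like polarizable continuum model of acetonitrile. Concerning this height, the blind forecast of 32.0 kcal/mol for the barrier in electronic energy above the separated molecules at ωB97M-V/def2-TZVP//B3LYP-D3(BJ)/ma-def2-SVP (with p functions on hydrogen) in a conductor-like polarizable continuum model of acetonitrile lies 23.1 kcal/mol under the calculated value. The two sides of the equation are separated by a reaction energy of 49.5 kcal/mol in electronic energy between the separate, relaxed molecules of the two sides at ωB97M-V/def2-TZVP//B3LYP-D3(BJ)/ma-def2-SVP (with p functions on hydrogen) in a conductor-like polarizable continuum model of acetonitrile. The blind forecast of 19.0 kcal/mol for the reaction energy in electronic energy between the separate, relaxed molecules of the two sides at ωB97M-V/def2-TZVP//B3LYP-D3(BJ)/ma-def2-SVP (with p functions on hydrogen) in a conductor-like polarizable continuum model of acetonitrile lies 30.5 kcal/mol under the calculated value.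

The same saddle point can be quoted in other kinds of energy. With vibrations at their ground level included, the result is a 46.4 kcal/mol barrier in electronic energy with zero-point energy above the separated molecules at ωB97M-V/def2-TZVP//B3LYP-D3(BJ)/ma-def2-SVP (with p functions on hydrogen) in a conductor-like polarizable continuum model of acetonitrile. Thermal terms lead to a 47.1 kcal/mol barrier in enthalpy above the separated molecules at ωB97M-V/def2-TZVP//B3LYP-D3(BJ)/ma-def2-SVP (with p functions on hydrogen) in a conductor-like polarizable continuum model of acetonitrile. Including the entropy yields a 51.1 kcal/mol barrier in free energy (harmonic, 1 atm) above the separated molecules at ωB97M-V/def2-TZVP//B3LYP-D3(BJ)/ma-def2-SVP (with p functions on hydrogen) in a conductor-like polarizable continuum model of acetonitrile. In the treatment of low modes after Grimme, the entropy of each vibration is interpolated between that of a harmonic oscillator and that of a free rotor, lying closer to the rotor the softer the vibration is, while zero-point energy and enthalpy stay harmonic. This treatment leaves a 52.3 kcal/mol barrier in free energy (low modes after Grimme, 1 atm) above the separated molecules at ωB97M-V/def2-TZVP//B3LYP-D3(BJ)/ma-def2-SVP (with p functions on hydrogen) in a conductor-like polarizable continuum model of acetonitrile. Changing the standard state as well produces a 50.4 kcal/mol barrier in free energy (low modes after Grimme, 1 M) above the separated molecules at ωB97M-V/def2-TZVP//B3LYP-D3(BJ)/ma-def2-SVP (with p functions on hydrogen) in a conductor-like polarizable continuum model of acetonitrile.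

The remaining choice is the starting point of the count. Anion and cation form a complex, and from it the optimised structures define a 60.5 kcal/mol barrier in electronic energy above the complex of the two partners at ωB97M-V/def2-TZVP//B3LYP-D3(BJ)/ma-def2-SVP (with p functions on hydrogen) in a conductor-like polarizable continuum model of acetonitrile. From the same complex the climb comes out as a 50.6 kcal/mol barrier in free energy (harmonic, 1 atm) above the complex of the two partners at ωB97M-V/def2-TZVP//B3LYP-D3(BJ)/ma-def2-SVP (with p functions on hydrogen) in a conductor-like polarizable continuum model of acetonitrile. At the level of the geometries, counted from the complex of the two partners the barrier in electronic energy at B3LYP-D3(BJ)/ma-def2-SVP (with p functions on hydrogen) in a conductor-like polarizable continuum model of acetonitrile is 4.1 kcal/mol higher than counted from the separated molecules. Keep basis-set superposition in mind: with a double-zeta basis, partners that sit close use each other's basis functions, so the complex and the saddle point both come out a few kcal/mol too low relative to the separated molecules.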